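The forecaster saw the drawn structures, the list of bonds that change, the level and the medium, and no number of the calculation. The reactant `[CH2:6]=[CH:2][C:7](C)=[C:8]=[CH:4]C` carries a vinyl group, C2 and C6, on the allene carbon C7. The allene runs from C7 through C8 to C4, and each of its two ends bears a methyl group. The products are the alkyne `C[C:7]#[C:8][CH2:4]C` and the two-carbon fragment `[CH:6]#[CH:2]`. Read off the drawings, H6 leaves C6 as C6-H6 breaks, and it arrives at C4 as C4-H6 forms. The link between vinyl group and allene, C7-C2, breaks. The reacting atoms H6, C6, C2, C7, C8 and C4 form a ring of six atoms at the transition state.

The forecaster reasoned that the migrating hydrogen is vinylic and that its bond should therefore be strong. It reasoned further that turning a vinyl group and an allene into two triple bonds should cost energy. The methyl groups were thought to help little with that cost. From an energy-consuming step the forecaster inferred that the transition state would look like the products. It pictured C6-H6 as clearly stretched, with H6 expected close to C4. The forecaster expected C7-C2 to be far on its way to cleavage as well. The strength of the vinylic bond and the cost of the step should both feed into the barrier, the forecaster argued.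

Geometry comes before energy. In the optimised reactant the bond to the migrating hydrogen is found as C6-H6 at 1.09 Å at the reactant end of the path, and the saddle point has C6-H6 at 1.59 Å at the transition state. The forecast of 1.42 Å for C6-H6 was 0.17 Å too short. The receiving side of the transfer shows C4-H6 at 1.23 Å, against C4-H6 at 1.10 Å at the product end of the path. The link between vinyl group and allene starts as C7-C2 at 1.48 Å at the reactant end of the path and stands as C7-C2 at 2.11 Å at the transition state. On this distance, the forecast of 2.12 Å for C7-C2 was 0.01 Å too long, which counts as a hit.

How far has each bond come in terms of bond order? A word on definitions: the charges are IAO charges and the bond orders are of Wiberg's kind, in the IAO basis, at B3LYP-D3(BJ)/def2-SVP. By this count C4-H6 has made 67% of its change in bond order at the transition state, and C6-H6 has made 71% of its change in bond order. For the carbon-carbon cleavage, C7-C2 has made 66% of its change in bond order. The vinyl group and the allene show a C2-C6 bond order of 2.53 and a C7-C8 bond order of 2.42. Regarding the course of the reaction, the path has a single stage. As to where the saddle point lies along it, the blind forecast that the transition state would be late holds: the saddle point is late.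

What remains is the energy, and its convention is this: unless something else is named, an energy here is an electronic energy at M06-2X/def2-TZVP on geometries from B3LYP-D3(BJ)/def2-SVP in the gas phase, and a barrier is counted from the minimum at the reactant end of the path. The fragmentation has a reaction energy of 36.6 kcal/mol in electronic energy between the minima at the two ends of the path at M06-2X/def2-TZVP//B3LYP-D3(BJ)/def2-SVP in the gas phase. The calculation yields a 72.9 kcal/mol barrier in electronic energy above the minimum at the reactant end of the path at M06-2X/def2-TZVP//B3LYP-D3(BJ)/def2-SVP in the gas phase. For the height of the climb, the blind forecast of 52.0 kcal/mol for the barrier in electronic energy above the minimum at the reactant end of the path at M06-2X/def2-TZVP//B3LYP-D3(BJ)/def2-SVP in the gas phase was 20.9 kcal/mol too low.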